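Look at the reaction as drawn, and read it with me from left to right: `C[C@]1(SC(N[C@@H]2[C@@H]3C[C@@H](C[C@H]3[OH:4])C2)=NC1=O)C(=C)C.c1c(cc[n+:6]([C:9](C)=O)c1)N(C)C.C(C)(=O)[O-:3]>>[C@@H]1([C@H]2C[C@@H](C1)C[C@@H]2NC1=NC([C@@](S1)(C(=C)C)C)=O)[O:4][C:9](=O)C.O=C(C)[OH:3].c1c[n:6]ccc1N(C)C`. The change drawn is an acyl transfer from an acyl pyridinium ion to an alcohol, with a carboxylate taking the proton.

What do you see on the left of the arrow? You see three partners. The substrate carries a hydroxyl group, O4 bonded to H4, on a carbon of its bicyclic skeleton, and that skeleton also holds a nitrogen that links it to a five-membered ring with sulfur in it. That five-membered ring appears unchanged on the right. The acetyl dimethylaminopyridinium has its carbonyl carbon C9 bonded to the ring nitrogen N6, which bears a formal positive charge. The acetate has a formal negative charge on O3. And on the right? You find an ester at O4, an acid with the former H4 on O3, and a neutral pyridine with N6 free of its acetyl group. So O4-C9 forms, H4-O3 forms, C9-N6 breaks and O4-H4 breaks.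

The forecaster was shown the structures, the bonds that change, the method and the questions, but no number. What would you reason from those pictures? The forecaster reasoned that acetate would be a strong base. It expected the proton transfer to be well advanced at the transition state, with H4 closer to O3 than to O4. The forecaster expected O4 to be alkoxide-like as it added to C9. It reasoned that C9 would then be tetrahedral-like. The forecaster thought the pyridine a good leaving group once the oxygen was bound. The bond C9-N6 should then be stretched beyond its normal length, but it should stay unbroken. The forecaster argued that strong base assistance would work against the cost of distorting the ion pair.

Now for the calculation. Both energies and geometries stem from a neural network potential named OrbMol v2. The potential was built to copy ωB97M-V/def2-TZVPD. The electronic energies were corrected by a small network trained on like steps at the potential's target DFT level. Barriers are counted from the starting minimum, as gas-phase electronic energy; at the start of the path the molecules lie together as a single complex.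

How high is the climb? You are looking at a 12.5 kcal/mol barrier. The blind guess of 12.0 kcal/mol for the barrier came out 0.5 kcal/mol too low. And the balance of the whole step? You have a -8.9 kcal/mol reaction energy, from one end of the path to the other, the products staying together as one complex. The start is one located arrangement of the partners, in one conformer, which need not be the lowest.

Now turn to H4. The two outer pictures give O4-H4 measuring 0.99 Å at the path's reactant end and H4-O3 at 0.98 Å in the path's last minimum. Between them stands the transition state, with O4-H4 measuring 1.39 Å in the transition structure and H4-O3 at 1.08 Å at the saddle. The forecast of 1.12 Å for H4-O3 came out 0.04 Å too long. Wiberg bond orders come from GFN2-xTB. In those terms you read O4-H4 with a bond order of 0.22 at the saddle point and H4-O3 with a bond order of 0.61.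

What about the oxygen attacking the carbonyl carbon? Here the computation shows O4-C9 of length 2.04 Å at the saddle point and O4-C9 at 1.36 Å at the path's product end. As a bond order, you have O4-C9 with a bond order of 0.28 at the saddle point.

That leaves the pyridine nitrogen. What bond order does its bond to the carbonyl carbon carry? You find C9-N6 with a bond order of 0.84. And how long is that bond? The optimised structures give C9-N6 measuring 1.47 Å at the path's start and C9-N6 at 1.51 Å at the transition state. The guess of 1.85 Å for C9-N6 proved 0.34 Å too long. Electronic energies contain no zero-point energy, and a hydrogen moves in this step. At the end of this path the pyridine has left the carbon; a shallow tetrahedral adduct on the way is not ruled out at the reference level.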